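What hangs on the reacting atoms, read straight off the drawing `N#C[C@H:8]1[C:1](=O)[CH:4]=[C:6]1F>>N#C/[CH:8]=[C:6](/F)[CH:4]=[C:1]=O`: C8 carries the cyano group and one hydrogen, C6 carries fluorine, C4 carries one hydrogen, and C1 carries the oxygen of the carbonyl group. Beyond these, each of the four is bonded only to its neighbours in the skeleton. The reactant, `N#C[C@H:8]1[C:1](=O)[CH:4]=[C:6]1F`, is a four-membered carbon ring with a carbonyl group in it, one ring double bond and one stereocentre drawn with its configuration. Going round: the carbonyl carbon C1 sits between C8 and C4, the ring double bond joins C4 and C6, and C6 closes back to C8. C8 is the stereocentre, and it is the one ring carbon with no multiple bond. The product, `N#C/[CH:8]=[C:6](/F)[CH:4]=[C:1]=O`, is an open chain: starting at the cyano group, one meets C8, C6, C4, C1 and then the oxygen. In that chain C8 and C6 are doubly bonded, C6 and C4 singly bonded, C4 and C1 doubly bonded, and C1 and the oxygen doubly bonded.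

The step drawn here, read from left to right, is an electrocyclic ring opening of a cyclobutenone to a vinylketene.

Bookkeeping for later: one ring bond is lost and no new bond joins atoms that were apart. C1-C8 breaks, and this is the bond between the carbonyl carbon and the carbon with the cyano group. C1-C4 rises to a double bond. C6-C8 rises to a double bond. C4-C6 drops to a single bond. The carbon-oxygen double bond is drawn the same on both sides, which leaves C1 in the product with two double bonds, one to C4 and one to oxygen. Every substituent stays on its atom: the cyano group and a hydrogen on C8, fluorine on C6, a hydrogen on C4. What flanks the breaking bond? The oxygen on C1 at one end, the cyano group on C8 at the other. Fluorine sits on C6, one atom along from C8, and the hydrogen on C4 is one atom along from C1.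

Counted from the minimum at the reactant end of the path, the energies are electronic, at B3LYP-D3(BJ)/def2-SVP in the gas phase; how far a bond has come is measured by the share made of its change in Wiberg bond order from end to end of the path. The step has a barrier of 17.6 kcal/mol and a reaction energy of -11.5 kcal/mol. The saddle point has C1-C8 at 2.16 Å (bond order 0.37). The breaking bond has come 60% of its way at the saddle point; the 632 steps of its class computed alike show a median of 59%, eight of ten between 56% and 63%: this step lies inside that span. Cut in two at their median reaction energy, -1.5 kcal/mol, these steps part so: the half with the lower reaction energies has its saddle points at a median of 58%, the other half at 60%: in this class the bonds have come less far at the saddle points of the steps with the lower reaction energies; this step is of the half with the lower reaction energies. From class to class: of the 87 classes computed alike, the third whose median reaction energies are the most downhill (-107.9 kcal/mol to -31.5 kcal/mol) has its classes' saddle points at a median of 27%, the middle third 39%, the third at the uphill end (-9.5 kcal/mol to +39.7 kcal/mol) 51%; this step's class, at -1.5 kcal/mol, is of the last third; for related steps textbooks know this direction, the more downhill the earlier the saddle point, as the Hammond postulate. In this step's class the bonds have come within 4 points of the class's median in eight of ten or more of the steps: so much to allow for on a next step of the class; less far the lower that next step's reaction energy.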